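The bromo member is drawn as `CC(C)(Br)[C:2]#[CH:6].C[BH:3]C>>CC(C)(Br)/[CH:2]=[CH:6]/[B:3](C)C`, and the ethyl member as `CCC(C)(C)[C:2]#[CH:6].C[BH:3]C>>CCC(C)(C)/[CH:2]=[CH:6]/[B:3](C)C`. One class holds both reactions shown: taken from left to right as drawn, either one is a hydroboration of an alkyne by a free monomeric borane, boron and hydrogen adding to one side over four centres.

The single change between the two members is one group: the bromo member carries a bromine atom where the ethyl member carries an ethyl group. On the left-hand side of each reaction stand two molecules, a terminal alkyne and a borane. The triple bond of the alkyne joins C2 and C6; C6 is the terminal carbon and bears a hydrogen. The boron atom B3 bears two methyl groups and H3. On the right-hand side of each reaction stands one molecule, an alkene with B3 on C6 and the former H3 on C2. For both members, the right-hand side has two bonds that the left-hand side lacks, C6-B3 and C2-H3, and B3-H3 is gone. C6-C2, a triple bond on the left-hand side, is a double bond on the right-hand side. The changed group stands on the carbon bonded to C2, on both sides of each reaction, and that carbon also carries two methyl groups. The bromine atom and the ethyl group therefore each sit next to a reacting atom, C2.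

For both members the reaction energy is taken between the separate, relaxed molecules of the two sides, right-hand side less left-hand side; the structures of reactants and products were optimised once, in the gas phase, and both media use them; two reaction energies within 1.0 kcal/mol of each other are too close to call; otherwise the more negative one is named as the lower; the level B3LYP-D3(BJ)/def2-SVP and electronic energy are common to the four reaction energies. The reaction energies in the gas phase are -56.8 kcal/mol (the bromo member) and -53.9 kcal/mol (the ethyl member), so that the bromo member lies 2.9 kcal/mol lower. Taken in a conductor-like polarizable continuum model of acetonitrile, the reaction energy is -55.1 kcal/mol in the bromo member's case and -51.8 kcal/mol in the ethyl member's, so that the bromo member lies 3.3 kcal/mol lower. Run the ethyl member's reaction forwards and the bromo member's backwards, on paper: the energy of that exchange is the ethyl member's reaction energy less the bromo member's. As the medium changes, the bromo member's reaction energy shifts by +1.7 kcal/mol, the ethyl member's by +2.1 kcal/mol; that takes the difference from +2.9 kcal/mol to +3.3 kcal/mol: a change of 0.4 kcal/mol. For this class the count runs over 75 pairs, which draw on 50 reactions: 0.2 kcal/mol is the median size of a difference's change, 2.0 kcal/mol that of a reaction energy's shift; in eight pairs out of ten the change is 0.5 kcal/mol or less; a lower member is named in the gas phase in 50 pairs; in the conductor-like model of acetonitrile that member stays lower in 48, gives way in none, and the call is too close in 2; that count includes this pair. Given a further pair from this class, take the difference as it stands in the gas phase and use that value in the conductor-like model of acetonitrile: eight pairs out of ten stay within 0.5 kcal/mol; the lower member stays the lower in 48 of 50 pairs that can be ranked; for a single reaction energy the median shift is 2.0 kcal/mol, two times the difference's 0.2 kcal/mol or more; agreement between the two settings is counted; the accuracy of the continuum model is a separate matter. For this pair the rule is off by 0.4 kcal/mol, a miss within the 0.5 kcal/mol that covers eight pairs in ten; and the bromo member keeps the lower reaction energy from the gas phase to the conductor-like model of acetonitrile.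

How often such an estimate holds was counted on some computed cases of the class; for further cases it may hold less often.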